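I look at the drawing first: `c1cc(-[c:8]2cc[c:7]([O:5][CH2:9][CH:1]=[CH2:11])[cH:10][cH:2]2)ccn1>>C1=C[C:8](c2ccncc2)=[CH:2][C@H:10]([CH2:11][CH:1]=[CH2:9])[C:7]1=[O:5]`. An allyl group hangs on O5 through C9. C9 is its near end, C1 its middle and C11 its far end. O5 sits on the ring carbon C7. C10 stands next to C7 and carries a hydrogen. The pyridyl group sits on C8, across the ring from C7, and C2 lies between C8 and C10.

The step drawn here, read from left to right, is a Claisen-type [3,3]-sigmatropic rearrangement of an allyl vinyl or allyl aryl ether, sulfide or amine.

I fix the bonds now. C10-C11 forms. O5-C9 breaks. C7-O5 rises to a double bond. C9-C1 rises to a double bond. C1-C11 drops to a single bond. In the product C10 is tetrahedral and holds the allyl group through C11. At the saddle point six of these atoms form a ring, and its shape is a boat.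

What should this cost? The forecaster reasoned that the ring would lose its sextet on the way to the saddle point. It thought that the carbon-oxygen bond would be strong to break. A boat should also give weaker overlap than a chair. And the balance of the whole step? The forecaster judged that the new carbon-carbon bond and the carbonyl pi bond would be worth roughly what the sextet and the ether bond cost. It expected a small extra gain from the conjugation of the pyridyl group.

Now I need an energy. Here the level is ωB97M-V/def2-TZVP//B3LYP-D3(BJ)/def2-SVP in the gas phase, energies are told in electronic energy and a barrier is measured from the reactant at its lowest located minimum, save where something else is named. The calculation finds a barrier that comes to 45.5 kcal/mol above the reactant at its lowest located minimum, in electronic energy at ωB97M-V/def2-TZVP//B3LYP-D3(BJ)/def2-SVP in the gas phase.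

The blind forecast of 37.0 kcal/mol for the barrier in electronic energy above the reactant at its lowest located minimum at ωB97M-V/def2-TZVP//B3LYP-D3(BJ)/def2-SVP in the gas phase came out 8.5 kcal/mol too low.

That is one number for one saddle point, and I go on to the next kind of energy. With zero-point energy I get a barrier that comes to 43.6 kcal/mol above the reactant at its lowest located minimum, in electronic energy with zero-point energy at ωB97M-V/def2-TZVP//B3LYP-D3(BJ)/def2-SVP in the gas phase. Enthalpy gives a barrier that comes to 43.4 kcal/mol above the reactant at its lowest located minimum, in enthalpy at ωB97M-V/def2-TZVP//B3LYP-D3(BJ)/def2-SVP in the gas phase. Free energy brings a barrier that comes to 44.3 kcal/mol above the reactant at its lowest located minimum, in free energy (harmonic, 1 atm) at ωB97M-V/def2-TZVP//B3LYP-D3(BJ)/def2-SVP in the gas phase.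

Then the soft vibrations. In the treatment after Grimme, each vibration's entropy lies between that of a harmonic oscillator and that of a free rotor, the softer the vibration the closer to the rotor, while zero-point energy and enthalpy stay harmonic. That treatment gives a barrier that comes to 44.0 kcal/mol above the reactant at its lowest located minimum, in free energy (low modes after Grimme, 1 atm) at ωB97M-V/def2-TZVP//B3LYP-D3(BJ)/def2-SVP in the gas phase. I change the standard state and write down a barrier that comes to 44.0 kcal/mol above the reactant at its lowest located minimum, in free energy (low modes after Grimme, 1 M) at ωB97M-V/def2-TZVP//B3LYP-D3(BJ)/def2-SVP in the gas phase.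

From where do I count? The path has a starting point of its own at its reactant end. That zero gives a barrier that comes to 44.8 kcal/mol above the minimum at the reactant end of the path, in electronic energy at ωB97M-V/def2-TZVP//B3LYP-D3(BJ)/def2-SVP in the gas phase.

Where does the step lead? It leads to `C=CC[C@H]1C=C(c2ccncc2)C=CC1=O`. I note a reaction energy that comes to 11.3 kcal/mol between the minima at the two ends of the path, in electronic energy at ωB97M-V/def2-TZVP//B3LYP-D3(BJ)/def2-SVP in the gas phase. I also note a reaction energy that comes to 10.2 kcal/mol between the reactant and the product, each at its lowest located minimum, in electronic energy at ωB97M-V/def2-TZVP//B3LYP-D3(BJ)/def2-SVP in the gas phase. The geometry level has a reaction energy that comes to 13.1 kcal/mol between the minima at the two ends of the path, in electronic energy at B3LYP-D3(BJ)/def2-SVP in the gas phase.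

The blind forecast of -1.0 kcal/mol for the reaction energy in electronic energy between the reactant and the product, each at its lowest located minimum at ωB97M-V/def2-TZVP//B3LYP-D3(BJ)/def2-SVP in the gas phase came out 11.2 kcal/mol too low.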